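The question is how the bonds change in the step `Clc1ccc(/[CH:9]=[CH:3]\[CH2:8][N:5]=[N+:1]=[N-:6])cc1>>Clc1ccc([C@H:9]([N:6]=[N+:1]=[N-:5])[CH:3]=[CH2:8])cc1`, and what energy that step costs.

N6-C9 has to form and N5-C8 has to break. C8-C3 rises to a double bond and C3-C9 drops to a single bond. As drawn, from left to right, this step is a [3,3]-sigmatropic shift of an allylic azide (Winstein rearrangement).

In the reactant, C9 is bonded to the chlorophenyl ring and joined to C3 by the double bond. C8, the methylene carbon, carries the azide group through N5. N1 is the central nitrogen of that group and N6 its terminal nitrogen. In the product, the azide group stands on C9 through N6, and C8 is the methylene end of a vinyl group. C9 is the one reacting atom that bears the ring.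

Does the change run through an intermediate? The path has a single stage, and its saddle point has a single imaginary frequency of 291i cm-1.

How long are the two reacting bonds at that point? The optimised structure has lengths of 2.16 Å for N6-C9 and 2.18 Å for N5-C8 at the transition state. The two ends of the path have N5-C8 at 1.48 Å at the reactant end of the path and N6-C9 at 1.49 Å at the product end of the path.

How far has each bond come? By bond order is meant the Wiberg bond order in the IAO basis, by charge the IAO charge, at B3LYP-D3(BJ)/def2-SVP. The saddle point has N6-C9 with a bond order of 0.32 at the transition state and N5-C8 with a bond order of 0.32. N6-C9 has made 35% of its change in bond order, and N5-C8 has made 67% of its change in bond order. As for the sequence, along the path N6-C9 lags behind N5-C8. The two forming and breaking bonds have made 51% of their change in bond order on average at the transition state, and this is a central transition state.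

What do the remaining bonds look like there? The allyl carbons show C8-C3 with a bond order of 1.52 at the transition state and C3-C9 with a bond order of 1.40. The azide chain shows N6-N1 with a bond order of 1.89 and N1-N5 with a bond order of 1.92.

How does the charge change on the two atoms of the new bond? The calculation has a charge of -0.19 e on N6 at the reactant end of the path and a charge of -0.32 e on N6 at the transition state. Beside these stand a charge of -0.14 e on C9 at the reactant end of the path and a charge of -0.03 e on C9 at the transition state.

How high is the climb? Here the level is ωB97M-V/def2-TZVP//B3LYP-D3(BJ)/def2-SVP in the gas phase, energies are told in electronic energy and a barrier is measured from the reactant at its lowest located minimum, save where something else is named. The computed profile has a barrier that comes to 28.4 kcal/mol above the reactant at its lowest located minimum, in electronic energy at ωB97M-V/def2-TZVP//B3LYP-D3(BJ)/def2-SVP in the gas phase.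

Where does the step end? It closes with a 0.5 kcal/mol reaction energy between the reactant and the product, each at its lowest located minimum, in electronic energy at ωB97M-V/def2-TZVP//B3LYP-D3(BJ)/def2-SVP in the gas phase.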